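Let us read the bonds that change straight off the drawing: `C[Si](C)(C)C/[CH:1]=[CH:5]\[O:8][CH2:7][CH:2]=[CH2:9]>>C[Si](C)(C)C[C@@H:1]([CH2:9][CH:2]=[CH2:7])[CH:5]=[O:8]`. We have an allyl vinyl ether whose vinyl end carries a trimethylsilylmethyl group, and on the other side an aldehyde with an allyl group on the carbon next to the carbonyl. One bond forms, C1-C9, and one bond breaks, O8-C7.

Reactant end of the path, transition state, product end: in that order, the Wiberg orders (IAO basis, at B3LYP-D3(BJ)/def2-SVP) of the bonds that change: C1-C9 0.00, 0.25, 0.96; O8-C7 0.94, 0.34, 0.00; C5-O8 1.04, 1.43, 1.91; C7-C2 1.02, 1.43, 1.97; C1-C5 1.82, 1.45, 0.99; C2-C9 1.97, 1.55, 1.03.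

O8-C7 is the bond between the ether oxygen and the allyl methylene group, and C1-C9 joins the vinyl carbon that bears the silylmethyl group to the terminal methylene of the allyl group. In the calculation, among the bonds that form or break the one furthest along at the transition state is O8-C7, which breaks, at 64% of its change in bond order; the one least far along is C1-C9, which forms, at 26%. A synchronicity of 1 would mean that the bonds that form or break (C1-C9 and O8-C7) have all gone through the same share of their change in bond order at the transition state; it is 0.57, and the bonds that only change their order are not counted in it. O8-C7 makes up 62% of the stretching of the two forming and breaking bonds in the transition state's imaginary mode (353i cm-1): the largest share.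

Atom by atom, the IAO charge, at B3LYP-D3(BJ)/def2-SVP, in e at the reactant end of the path, the transition state, the product end: C1 -0.21, -0.15, -0.13; C5 0.03, 0.13, 0.27; O8 -0.35, -0.45, -0.38; C7 -0.03, -0.15, -0.29; C2 -0.13, -0.16, -0.12; C9 -0.29, -0.23, -0.23.

C5 is the vinyl carbon bonded to the ether oxygen, and in the product it is the aldehyde carbon. It sits next to the O8-C7 bond, attached to the oxygen end of it. We see in the computed charges that on the way to the transition state C5 has become more positive by 0.10 e: the largest such shift among the labelled atoms. Of the whole shift in charge on the labelled atoms about half lies before the transition state.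

The reacting atoms make a ring of six atoms at the transition state, in a boat shape, with the trimethylsilyl group outside that ring. For the climb to it the calculation gives a 36.8 kcal/mol barrier in electronic energy above the reactant at its lowest located minimum at ωB97M-V/def2-TZVP//B3LYP-D3(BJ)/def2-SVP in the gas phase.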